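I start from the drawing: `O=[C:5]=[C:4](F)F.Fc1cc(F)cc(C[C:3]#[CH:9])c1>>O=[C:5]1[C:4](F)(F)[CH:9]=[C:3]1Cc1cc(F)cc(F)c1`. Two bonds have to be made, C4-C9 and C5-C3. Nothing drawn has to come apart. C4-C5 drops to a single bond. C3-C9 is drawn triple on the left and double on the right. The atoms C3, C4, C5 and C9 make up the four-membered ring of the drawn product. Both fluorines stay on C4, and the methylene group with its fluorinated benzene ring stays on C3.

As drawn, from left to right, this step is a [2+2] cycloaddition of a ketene with an alkyne to a cyclobutenone.

Now my questions. How high is the saddle point of this step? What does the reaction energy come to? How far do those numbers differ from level to level? I fix the structures now: the saddle point and the minima on both sides were optimised at B3LYP-D3(BJ)/def2-SVP, and every other level is a single point on those structures.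

Here the level is B3LYP-D3(BJ)/def2-SVP in the gas phase, energies are told in electronic energy and a barrier is measured from the separated molecules, save where something else is named. I begin with the level of the geometry itself, where the calculation has a barrier of 2.7 kcal/mol above the separated molecules, in electronic energy at B3LYP-D3(BJ)/def2-SVP in the gas phase. On the energy of the whole step, I note a reaction energy that comes to -73.9 kcal/mol between the separate, relaxed molecules of the two sides, in electronic energy at B3LYP-D3(BJ)/def2-SVP in the gas phase.

What does the dispersion term do to the barrier? At B3LYP-D3(BJ)/def2-SVP, in electronic energy, the D3(BJ) dispersion term lowers the barrier, counted from the separated molecules, by 7.3 kcal/mol. Next I strip that term off. This leaves a barrier of 10.0 kcal/mol above the separated molecules, in electronic energy at B3LYP/def2-SVP//B3LYP-D3(BJ)/def2-SVP in the gas phase. Beside it I write a reaction energy that comes to -68.9 kcal/mol between the separate, relaxed molecules of the two sides, in electronic energy at B3LYP/def2-SVP//B3LYP-D3(BJ)/def2-SVP in the gas phase.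

Now I put the dispersion term back and change the basis set. What comes out for the whole step? I get a reaction energy that comes to -76.5 kcal/mol between the separate, relaxed molecules of the two sides, in electronic energy at B3LYP-D3(BJ)/6-31G(d)//B3LYP-D3(BJ)/def2-SVP in the gas phase. And the saddle point? This basis set yields a barrier of 1.0 kcal/mol above the separated molecules, in electronic energy at B3LYP-D3(BJ)/6-31G(d)//B3LYP-D3(BJ)/def2-SVP in the gas phase, and also a barrier of 8.4 kcal/mol above the complex of the two partners, in electronic energy at B3LYP-D3(BJ)/6-31G(d)//B3LYP-D3(BJ)/def2-SVP in the gas phase. One caution: in a basis of this size each partner borrows the other's basis functions once the two are close, which lowers the complex and the transition state by a few kcal/mol against the separated molecules (basis-set superposition). I set this beside my reference. With B3LYP-D3(BJ)/def2-SVP as the reference, B3LYP-D3(BJ)/6-31G(d)//B3LYP-D3(BJ)/def2-SVP gives a barrier, counted from the separated molecules, that is 1.7 kcal/mol lower, in electronic energy in the gas phase.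

I go back to the basis set of the geometry and change the functional. What is the barrier now? I write down a barrier of 6.1 kcal/mol above the separated molecules, in electronic energy at ωB97X-D/def2-SVP//B3LYP-D3(BJ)/def2-SVP in the gas phase. The whole step comes with a reaction energy that comes to -79.5 kcal/mol between the separate, relaxed molecules of the two sides, in electronic energy at ωB97X-D/def2-SVP//B3LYP-D3(BJ)/def2-SVP in the gas phase. Against the reference, with B3LYP-D3(BJ)/def2-SVP as the reference, ωB97X-D/def2-SVP//B3LYP-D3(BJ)/def2-SVP gives a barrier, counted from the separated molecules, that is 3.4 kcal/mol higher, in electronic energy in the gas phase.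

One level remains, and it changes both functional and basis set. What does it give for the whole step? Here I have a reaction energy that comes to -73.1 kcal/mol between the separate, relaxed molecules of the two sides, in electronic energy at ωB97M-V/def2-TZVP//B3LYP-D3(BJ)/def2-SVP in the gas phase. For the saddle point I note a barrier of 7.4 kcal/mol above the separated molecules, in electronic energy at ωB97M-V/def2-TZVP//B3LYP-D3(BJ)/def2-SVP in the gas phase. I close with the reference once more: with B3LYP-D3(BJ)/def2-SVP as the reference, ωB97M-V/def2-TZVP//B3LYP-D3(BJ)/def2-SVP gives a barrier, counted from the separated molecules, that is 4.7 kcal/mol higher, in electronic energy in the gas phase.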